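Two bonds have to be made in `C[N-:6][N+:2]#[C:9]C(F)(F)F.CC[C:5]#[CH:1]>>CC[c:5]1[c:9](C(F)(F)F)[n:2][n:6](C)[cH:1]1`, C9-C5 and N6-C1, and no bond is broken outright. Three other bonds have to change their order: C9-N2, C5-C1 and N2-N6. One partner, `C[N-:6][N+:2]#[C:9]C(F)(F)F`, is a nitrile imine, a chain of three atoms: N6, N2 and C9. N6 bears the methyl group and a formal negative charge, N2 bears a formal positive charge and no substituent, and C9, joined to N2 by a triple bond, carries the trifluoromethyl group. The other partner, `[CH:1]#[C:5]CC`, is a terminal alkyne: C1 bears a hydrogen, C5 bears the ethyl group, and a triple bond joins them. The chain offers three ring atoms and the alkyne offers two, so the product `CC[c:5]1[cH:1][n:6](C)[n:2][c:9]1C(F)(F)F` is a five-membered ring, a pyrazole. The two ends of the chain, N6 and C9, are the atoms that take up the alkyne, and the labels say which end meets which: C9 bonds to C5, and N6 bonds to C1. The ethyl group and the trifluoromethyl group therefore stand on neighbouring ring carbons, C5 and C9, while N6 with its methyl group is the neighbour of C1, which keeps its hydrogen. N2 stands between C9 and N6 as a ring nitrogen with no substituent. As drawn, C9-N2 and C5-C1 are triple bonds on the left side and ring bonds on the right. Both new bonds belong to the same step, and at the saddle point the reacting atoms form a ring of five atoms.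

No structure was relaxed in a solvent: each number there rests on single points at the gas-phase geometries and is set against the gas phase; energies are electronic, at B3LYP-D3(BJ)/def2-SVP, the barrier counted from the complex of the two partners; 0.5 kcal/mol or less counts as about the same. For this step the calculation finds a barrier of 9.9 kcal/mol in the gas phase. In the conductor-like model acetonitrile raises the barrier by 1.0 kcal/mol and toluene raises it by 0.5 kcal/mol: the second counts as about the same as in the gas phase. In SMD acetonitrile raises the barrier by 1.2 kcal/mol and toluene raises it by 0.9 kcal/mol. The conductor-like model and SMD lie within 0.5 kcal/mol of each other in the barrier, for each solvent. By charge is meant the IAO charge. The labelled atoms are C1 and C5 of the alkyne and N6, N2 and C9 of the nitrile imine; at them C9-C5 and N6-C1 form, and C9-N2, C5-C1 and N2-N6 change their order. The labelled atoms bear 0.19 e less charge, whatever its sign, at the transition state than at the reactant end of the path. In every 100 steps computed alike whose labelled atoms bear over 0.10 e less charge, signs aside, at the transition state, acetonitrile in the conductor-like model lowers the barrier in 31, raises it in 33 and leaves it about the same in 36: this step belongs to the 33 with the higher barrier; in SMD acetonitrile raises this step's barrier.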